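Notes on one saddle point, for later. The ring to keep in mind is the one in `C/[N:6]=[N+:9](\C)[N-:2]c1cccc(Cl)c1.Cl[C:1]#[CH:5]>>C[N:6]1[N:9](C)[N:2](c2cccc(Cl)c2)[C:1](Cl)=[CH:5]1`: at the saddle point the reacting atoms N2, N9, N6, C5 and C1 form a ring of five. On the left, N2 carries the chlorophenyl ring and a formal negative charge, N9 carries a methyl group and a formal positive charge, and N6 carries the other methyl group. In the second molecule, C1 bears the chlorine and C5 bears the hydrogen. Two bonds form: N6-C5 and N2-C1. N6-N9 drops to a single bond. C5-C1 is drawn triple on the left and double on the right. The charges are gone from the drawing of the product, a five-membered ring.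

The step drawn here, read from left to right, is a 1,3-dipolar cycloaddition of an azimine to an alkyne.

The saddle point and the minima on both sides were optimised at B3LYP-D3(BJ)/def2-SVP, and every other level here is a single point on those geometries. What does going from that level to each of the others do to the barrier? How high is the barrier at each level? And what is the energy between the two sides?

One convention for these notes: what follows is electronic energy at B3LYP-D3(BJ)/def2-SVP in the gas phase wherever nothing else is named, with each barrier counted from the separated molecules.

Shifts come ahead of the barriers. Take the same functional name with another basis set: set against B3LYP-D3(BJ)/def2-SVP, B3LYP-D3(BJ)/def2-TZVP//B3LYP-D3(BJ)/def2-SVP raises the barrier, counted from the separated molecules, by 4.2 kcal/mol, both in electronic energy in the gas phase. Next comes another functional on the basis set of the geometry's level: set against B3LYP-D3(BJ)/def2-SVP, ωB97X-D/def2-SVP//B3LYP-D3(BJ)/def2-SVP raises the barrier, counted from the separated molecules, by 2.8 kcal/mol, both in electronic energy in the gas phase. Its partner with another basis set goes like this: set against B3LYP-D3(BJ)/def2-SVP, ωB97X-D/6-311+G(d,p)//B3LYP-D3(BJ)/def2-SVP raises the barrier, counted from the separated molecules, by 4.5 kcal/mol, both in electronic energy in the gas phase. The last entry in these notes: set against B3LYP-D3(BJ)/def2-SVP, M06-2X/def2-TZVP//B3LYP-D3(BJ)/def2-SVP raises the barrier, counted from the separated molecules, by 5.6 kcal/mol, both in electronic energy in the gas phase.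

Now the barriers, in the same order of levels. The calculation gives a barrier of 8.8 kcal/mol in electronic energy above the separated molecules at B3LYP-D3(BJ)/def2-SVP in the gas phase. Next, the step has a barrier of 13.0 kcal/mol in electronic energy above the separated molecules at B3LYP-D3(BJ)/def2-TZVP//B3LYP-D3(BJ)/def2-SVP in the gas phase. Then comes a barrier of 11.6 kcal/mol in electronic energy above the separated molecules at ωB97X-D/def2-SVP//B3LYP-D3(BJ)/def2-SVP in the gas phase. Beside it stands a barrier of 13.3 kcal/mol in electronic energy above the separated molecules at ωB97X-D/6-311+G(d,p)//B3LYP-D3(BJ)/def2-SVP in the gas phase. The closing entry for the saddle point is a barrier of 14.4 kcal/mol in electronic energy above the separated molecules at M06-2X/def2-TZVP//B3LYP-D3(BJ)/def2-SVP in the gas phase.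

The two ends of the path get their own paragraph, in that order again. The starting entry is a reaction energy of -69.8 kcal/mol in electronic energy between the separate, relaxed molecules of the two sides at B3LYP-D3(BJ)/def2-SVP in the gas phase. Next stands a reaction energy of -60.3 kcal/mol in electronic energy between the separate, relaxed molecules of the two sides at B3LYP-D3(BJ)/def2-TZVP//B3LYP-D3(BJ)/def2-SVP in the gas phase. Then comes a reaction energy of -76.6 kcal/mol in electronic energy between the separate, relaxed molecules of the two sides at ωB97X-D/def2-SVP//B3LYP-D3(BJ)/def2-SVP in the gas phase. Beside it goes a reaction energy of -70.2 kcal/mol in electronic energy between the separate, relaxed molecules of the two sides at ωB97X-D/6-311+G(d,p)//B3LYP-D3(BJ)/def2-SVP in the gas phase. The step closes with a reaction energy of -65.8 kcal/mol in electronic energy between the separate, relaxed molecules of the two sides at M06-2X/def2-TZVP//B3LYP-D3(BJ)/def2-SVP in the gas phase.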